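`COc1cc[n:3]cc1.C=C[CH2:6][Cl:5]`

Two bonds have to change here: N3-C6 must form and C6-Cl5 must break. Written out with atom labels, the reaction is `COc1cc[n:3]cc1.C=C[CH2:6][Cl:5]>>C=C[CH2:6][n+:3]1ccc(OC)cc1.[Cl-:5]`. As drawn, from left to right, this step is a Menshutkin-type alkylation of an azine at nitrogen by an alkyl halide.

Here is what the drawing tells me before any energy comes in. `COc1cc[n:3]cc1` is a six-membered ring with one nitrogen, N3, and five carbons, and a methoxy group stands on the ring carbon opposite N3. As drawn, N3 has no hydrogen and no charge. `C=C[CH2:6][Cl:5]` is a chain of three carbons with a double bond at one end and chlorine at the other; that chlorine, Cl5, is bonded to the methylene carbon C6. On the product side, `C=C[CH2:6][n+:3]1ccc(OC)cc1` has N3 with a formal positive charge and bonded to C6, and `[Cl-:5]` is Cl5 alone with a formal negative charge. The ring, the methoxy group and the double bond of the chain are drawn the same on both sides. Only C6 changes partners: N3-C6 is the new bond, and C6-Cl5 is lost. The whole job sits at C6. What I need from the calculation is how that swap runs and what it costs.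

The ground rules for the numbers come next: unless something else is named, an energy here is an electronic energy at B3LYP-D3(BJ)/ma-def2-SVP (with p functions on hydrogen) in a conductor-like polarizable continuum model of acetonitrile, and a barrier is counted from the complex of the two partners; the geometries were optimised in that medium too. Bond orders are Wiberg bond orders in the IAO basis.

From the reactant side, N3-C6 and C6-Cl5 are the two bonds to watch: 1% into the stretch of the path in which the bonds change, the electronic energy at B3LYP-D3(BJ)/ma-def2-SVP (with p functions on hydrogen) in a conductor-like polarizable continuum model of acetonitrile stands at 3.9 kcal/mol above the complex of the two partners; N3-C6 is 2.67 Å long (bond order 0.04), C6-Cl5 is 1.93 Å long (0.84). Where does the transition state lie? The transition state lies at 37% of the stretch of the path in which the bonds change. And how far have N3-C6 and C6-Cl5 come by then? Judged by how far the bond changes have come, the transition state is early. How high does the transition state stand? The calculation finds a barrier in electronic energy above the complex of the two partners at B3LYP-D3(BJ)/ma-def2-SVP (with p functions on hydrogen) in a conductor-like polarizable continuum model of acetonitrile that comes to 10.1 kcal/mol. Beside it stands a barrier in electronic energy above the complex of the two partners at ωB97M-V/def2-TZVP//B3LYP-D3(BJ)/ma-def2-SVP (with p functions on hydrogen) in a conductor-like polarizable continuum model of acetonitrile that comes to 18.3 kcal/mol.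

Which of the two bonds has come further at that transition state? At the transition state, C6-Cl5 is further along than N3-C6. Do N3-C6 and C6-Cl5 change together, or one after the other? Along the path C6-Cl5 changes before N3-C6. At what point of the stretch does each bond reach the midpoint of its change? C6-Cl5 reaches half of its change at 35% of the stretch of the path in which the bonds change, and N3-C6 reaches half of its change at 61% of that stretch. Along the path the bonds change in one stage.

Then N3-C6 and C6-Cl5 are the bonds to read once more: 99% into the stretch of the path in which the bonds change, the electronic energy at B3LYP-D3(BJ)/ma-def2-SVP (with p functions on hydrogen) in a conductor-like polarizable continuum model of acetonitrile stands at 13.6 kcal/mol below the complex of the two partners; N3-C6 is 1.63 Å long (bond order 0.84), C6-Cl5 is 3.02 Å long (0.03). At 99% of that stretch the path is not yet at its end: the energy there lies 12.7 kcal/mol above the minimum at the product end of the path. The computed step carries a reaction energy of -26.3 kcal/mol in electronic energy between the minima at the two ends of the path at B3LYP-D3(BJ)/ma-def2-SVP (with p functions on hydrogen) in a conductor-like polarizable continuum model of acetonitrile. B3LYP-D3(BJ)/ma-def2-SVP puts this step's reaction energy too low: on the same geometries ωB97M-V/def2-TZVP gives -18.7 kcal/mol.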